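I start with what is drawn. The hydroxy member is `C[C:9](/[CH:8]=[N:4]/O)=[CH:2]\N` and it closes to `C[C:9]1=[CH:8][N:4](O)[CH:2]1N`. The methyl member is `C/[N:4]=[CH:8]/[C:9](C)=[CH:2]/N` and it closes to `C[N:4]1[CH:8]=[C:9](C)[CH:2]1N`. In both, C2 carries an amino group and C9 carries a methyl group. C8 carries only hydrogen. N4 carries the group that varies. I note where that puts the change: directly on an atom that gains a bond.

Now the bonds. C2-N4 forms. C9-C2 drops to a single bond. C9-C8 rises to a double bond. C8-N4 drops to a single bond. The reacting atoms form a ring of four atoms at the transition state.

What would one say from the structures alone? The forecaster reasoned that N4 has to bend out of its flat imine arrangement while it binds C2. It thought that an electronegative oxygen substituent would make this bending less costly for nitrogen. The methyl group was expected to flatten nitrogen slightly and to hamper the approach. The forecaster pictured the hydroxyl hydrogen leaning toward the amino nitrogen on C2 as a further small help. It argued that the oxygen lone pairs would also stabilise the starting double bond to nitrogen, which should cancel part of the gain. On balance the forecaster expected the hydroxy member to have the lower barrier, and it expected the gap to be of limited size.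

I fix the convention before any energy: unless something else is named, an energy here is an electronic energy at ωB97M-V/def2-TZVP on geometries from B3LYP-D3(BJ)/def2-SVP in the gas phase, and a barrier is counted from the minimum at the reactant end of the path. On the ranking of the two members, the blind forecast that the hydroxy member would have the lower barrier holds: the barrier in electronic energy above the minimum at the reactant end of the path at ωB97M-V/def2-TZVP//B3LYP-D3(BJ)/def2-SVP in the gas phase for the methyl member, 37.1 kcal/mol, is higher than that for the hydroxy member, 32.9 kcal/mol. The difference itself comes next: the barrier in electronic energy above the minimum at the reactant end of the path at ωB97M-V/def2-TZVP//B3LYP-D3(BJ)/def2-SVP in the gas phase of the hydroxy member lies 4.2 kcal/mol below that of the methyl member. The blind forecast of 2.0 kcal/mol for the gap by which the hydroxy member would lie below the other, both barriers taken in electronic energy above the minimum at the reactant end of the path at ωB97M-V/def2-TZVP//B3LYP-D3(BJ)/def2-SVP in the gas phase, came out 2.2 kcal/mol too small.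

I move to the saddle points. The varied group stands on N4. The bond I ask about is C2-N4. In the optimised structures, C2-N4 at the transition state of the hydroxy member, 1.96 Å, is shorter than that bond at the transition state of the methyl member, 2.02 Å. On the position along the path, the transition state is central in both members.

I also want the end of the step. For the two azetine products the calculation finds that the reaction energy in electronic energy between the minima at the two ends of the path at ωB97M-V/def2-TZVP//B3LYP-D3(BJ)/def2-SVP in the gas phase for the methyl member, 18.9 kcal/mol, is lower than that for the hydroxy member, 20.7 kcal/mol.

I check the geometry's own level too. There the methyl member has a barrier for the methyl member of 37.3 kcal/mol in electronic energy above the minimum at the reactant end of the path at B3LYP-D3(BJ)/def2-SVP in the gas phase. The hydroxy member has a barrier for the hydroxy member of 33.9 kcal/mol in electronic energy above the minimum at the reactant end of the path at B3LYP-D3(BJ)/def2-SVP in the gas phase.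

Which C2-N4 distance at the transition state goes with which barrier here?

In this pair the lower barrier in electronic energy above the minimum at the reactant end of the path at ωB97M-V/def2-TZVP//B3LYP-D3(BJ)/def2-SVP in the gas phase goes with the shorter C2-N4 distance at the transition state.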